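A student asks: in this step, which bonds are new, which are gone, and between which atoms?

Let us begin with which groups sit on the reacting atoms, reading them off the drawn step: `F[B-:1](F)([CH2:7][CH:6]=[CH2:3])[N+:2](Cc1ccccc1Cl)=[CH2:4]>>F[B:1](F)[N:2](Cc1ccccc1Cl)[CH2:4][CH2:3][CH:6]=[CH2:7]`.

The step drawn here, read from left to right, is a transfer of the allyl group from boron to the imine carbon within the adduct of an allylborane with an imine, over a ring of six, giving an aminoborane.

On the left stands one molecule. B1 carries two fluorines and a formal negative charge, and it holds the allyl chain through C7. That chain runs from C7 through C6 to the methylene end C3, with its double bond drawn between C6 and C3. N2, bonded to B1, carries a formal positive charge and a chlorobenzyl group, whose chlorine stands ortho to the benzylic methylene. A double bond joins N2 to C4, a methylene carbon.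

On the right stands one molecule as well, and it carries no formal charge. B1 and N2 each have three bonds in it. Now take the changes one at a time. The new bond is C3-C4, which joins the methylene end of the allyl chain to the imine carbon. C7-B1 breaks, and this is the bond that held the chain on boron. Within the chain, C3-C6 drops to a single bond and C6-C7 rises to a double bond. N2-C4 drops to a single bond. On the right, the four carbons C4, C3, C6 and C7 form one unbranched chain on N2, and its double bond lies at the C7 end.

A reaction energy here is the product side's energy less the reactant side's, taken between the reactant and the product, each at its lowest located minimum; the class is one in which one molecule becomes another; a single level serves throughout, B3LYP-D3(BJ)/def2-SVP in the gas phase, for geometries and harmonic frequencies too. This step's reaction energy is -24.7 kcal/mol in electronic energy and -22.5 kcal/mol with zero-point energy: a correction of +2.2 kcal/mol. Every vibration keeps some energy even at absolute zero, its zero-point energy, and the correction is the change of that energy; as many molecules leave as entered, and what changes is how stiff the vibrations are. Class aside, over 17,607 computed steps in which one molecule becomes another, none larger than 26 non-hydrogen atoms, the corrections have 0.0 kcal/mol as their median, and four in five of them lie from -0.9 kcal/mol to +1.9 kcal/mol; for a step whose class is not counted, that gives the rule by the count of molecules: the electronic reaction energy as it stands, margin 1.9 kcal/mol. Counting this class alone, 192 steps give a median correction of +1.8 kcal/mol, four in five between +1.5 kcal/mol and +2.1 kcal/mol; this step lies over that range. To estimate the reaction energy with zero-point energy of a further step of this class, add 1.8 kcal/mol to its electronic reaction energy and allow a margin of 0.3 kcal/mol (how far that range reaches from its median: at least four in five of the counted steps stay within that margin); neither margin says how accurate a reaction energy is at this level: each measures the spread of the correction. Here the rule by the count of molecules leaves -24.7 kcal/mol as it stands, and the calculation gives -22.5 kcal/mol: a gap of 2.2 kcal/mol, outside that rule's margin of 1.9 kcal/mol. The class's rule yields -24.7 kcal/mol plus 1.8 kcal/mol, that is -22.9 kcal/mol, and leaves 0.4 kcal/mol to the computed -22.5 kcal/mol: outside the class's margin of 0.3 kcal/mol; the nearer estimate is the class's.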